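I start with `N[CH:9]([CH:8]=O)[CH:6](O)[CH:1]=O` and read off what sits where. C9 carries the amino group and the formyl carbon C8. C6 carries the hydroxyl group and the formyl carbon C1. C9 and C6 are joined to each other. The products are `N/[CH:9]=[CH:6]/O` and `O=[CH:1][CH:8]=O`. So the two formyl carbons must leave their neighbours and join each other. C9-C8 breaks. C6-C1 breaks. C1-C8 forms. C6-C9 rises to a double bond. The four reacting carbons make a ring of four atoms at the transition state. No hydrogen changes its place.

What would one expect from this alone? The forecaster reasoned that an exchange through four atoms should be costly, and it expected a barrier above that of a hydrogen shift. The forecaster thought the amino nitrogen would support C9 as C9-C8 stretches, so that C8 would carry the electron pair. It reasoned that this C8 would attack C1, whose oxygen could take up the negative charge. The forecaster held that C6-C1 would let go only afterwards, pushed by the hydroxyl oxygen. The forecaster therefore expected C1-C8 to change before C6-C1. It also expected a path over one saddle with two stages, bond formation and then the second cleavage. The forecaster judged that the transition state would be central, since it pictured the exchange as partly done there with C6-C1 still close to intact.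

Now I walk the path. I fix my conventions before I go. On energies: barriers are counted from the minimum at the reactant end of the path; unless something else is named they are given in electronic energy, in the gas phase, at B3LYP-D3(BJ)/def2-SVP. On bonds: by bond order is meant the Wiberg bond order in the IAO basis.

I stop near the start of the stretch and look at the four-atom ring, above all at the bond from C9 to its formyl carbon. The calculation gives a point where, 24% into the stretch of the path in which the bonds change, the electronic energy at B3LYP-D3(BJ)/def2-SVP in the gas phase stands at 39.2 kcal/mol above the minimum at the reactant end of the path; C1-C8 is 2.18 Å long (bond order 0.14), C6-C1 is 1.52 Å long (0.94), C9-C8 is 1.97 Å long (0.62).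

Where is the top? According to the calculation, the transition state comes at 52% of the stretch of the path in which the bonds change. On its position: the blind forecast that the transition state would be central holds: judged by how far the bond changes have come, the transition state is central.

How high is it? The calculation gives a barrier of 55.4 kcal/mol in electronic energy above the minimum at the reactant end of the path at B3LYP-D3(BJ)/def2-SVP in the gas phase. A second level on the same geometry gives a barrier of 59.9 kcal/mol in electronic energy above the minimum at the reactant end of the path at ωB97M-V/def2-TZVP//B3LYP-D3(BJ)/def2-SVP in the gas phase. On the height: the blind forecast of 52.0 kcal/mol for the barrier in electronic energy above the minimum at the reactant end of the path at B3LYP-D3(BJ)/def2-SVP in the gas phase came out 3.4 kcal/mol too low.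

Next I ask about the sequence. I take the three bonds one at a time. In the calculation, C9-C8 reaches half of its change at 33% of the stretch of the path in which the bonds change. Then C1-C8 reaches half of its change at 49% of that stretch. And C6-C1 reaches half of its change at 75% of that stretch. On the sequence: the blind forecast that C1-C8 would change before C6-C1 along the path holds: along the path C6-C1 lags behind C1-C8. For the two bonds that break, the calculation finds that along the path C6-C1 lags behind C9-C8.

Does the path split into parts? On its shape: the blind forecast that the path would run in two stages does not hold: the path has a single stage.

I finish at the product end. What remains to look at there is the bond from C6 to its formyl carbon, and the new link between the two formyl carbons. The calculation gives a point where, 99% into the stretch of the path in which the bonds change, the electronic energy at B3LYP-D3(BJ)/def2-SVP in the gas phase stands at 26.9 kcal/mol above the minimum at the reactant end of the path; C1-C8 is 1.51 Å long (bond order 0.97), C6-C1 is 2.21 Å long (0.20), C9-C8 is 2.58 Å long (0.03).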